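`Clc1ccc([C:8]#[C:4][CH2:3][B:1]2OCCO2)cc1.[CH2:6]=[O:5]`

Six atoms make up the ring in which the bonds change: B1, C3, C4, C8, C6 and O5. The step as drawn is `Clc1ccc([C:8]#[C:4][CH2:3][B:1]2OCCO2)cc1.[CH2:6]=[O:5]>>Clc1ccc([C:8](=[C:4]=[CH2:3])[CH2:6][O:5][B:1]2OCCO2)cc1`.

The step drawn here, read from left to right, is a propargylboration of an aldehyde, in which the far end of the triple bond takes the carbonyl carbon over a ring of six. Partner A is `Clc1ccc([C:8]#[C:4][CH2:3][B:1]2OCCO2)cc1`, which bears B1, C3, C4 and C8, and partner B is `[CH2:6]=[O:5]`, which bears O5 and C6.

Start with the drawing. In partner A the boron sits on C3, the methylene carbon next to the triple bond C8-C4, and C8 carries the chlorophenyl ring. In partner B, O5 is double-bonded to C6. Two bonds form, C8-C6 and B1-O5, and one breaks, C3-B1. The drawing also demands changes along the chain: C4-C3 rises to a double bond, and C8-C4 goes from triple to double. On the other side, O5-C6 drops to a single bond. The boron's own ring with its two oxygens stays the same on both sides.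

That leaves plain questions. Does an intermediate lie between the two sides? Which of the three bonds moves first? How hard is the climb, and where does it end?

The path has a single stage. What is moving at the saddle point? It has a single imaginary frequency of 241i cm-1, and C8-C6 makes up 78% of the stretching of the three forming and breaking bonds in the imaginary mode. The optimised structure has lengths of 2.17 Å for C8-C6 and 1.52 Å for B1-O5 and 1.76 Å for C3-B1 at the transition state. For comparison, the breaking bond starts from a C3-B1 distance of 1.58 Å at the reactant end of the path. The forming bonds end with a C8-C6 distance of 1.52 Å at the product end of the path and a B1-O5 distance of 1.35 Å.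

How far has each bond come? Charges are IAO charges and bond orders are Wiberg bond orders in the IAO basis, at B3LYP-D3(BJ)/def2-SVP. B1-O5 stands at 64% of its change in bond order at the transition state, while C8-C6 stands at 31% of its change in bond order. C3-B1 stands at 31% of its change in bond order. As for the sequence, along the path B1-O5 changes before C8-C6. On average the three forming and breaking bonds stand at 42% of their change in bond order at the transition state, and this is a central transition state. The chain has moved as well, with a bond order of 1.27 for C4-C3 at the transition state and a bond order of 2.36 for C8-C4.

Which partner gives up electrons on the way to the transition state? Partner B has given up 0.09 e of charge at the transition state, and partner A has taken up 0.09 e of charge at the transition state. The oxygen shows it directly: the calculation has O5 with a charge of -0.37 e at the reactant end of the path and O5 with a charge of -0.30 e at the transition state.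

Now the climb. Unless something else is named, barriers are counted from the complex of the two partners and given in electronic energy, in the gas phase, at ωB97M-V/def2-TZVP//B3LYP-D3(BJ)/def2-SVP. The calculation gives a 10.8 kcal/mol barrier in electronic energy above the complex of the two partners at ωB97M-V/def2-TZVP//B3LYP-D3(BJ)/def2-SVP in the gas phase. The step ends with a reaction energy of -37.2 kcal/mol in electronic energy between the minima at the two ends of the path at ωB97M-V/def2-TZVP//B3LYP-D3(BJ)/def2-SVP in the gas phase.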